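On seeing `NC[NH:4][C:8](=O)[CH:2](N)O` set beside `N[CH2:2]O` and `NC[N:4]=[C:8]=O`, the forecaster pictured a single event inside a small ring of reacting atoms. As drawn, H4 leaves N4 and ends on C2, the C2-C8 bond breaks, and the two products part. The atoms N4, C8, C2 and H4 are the ones that must come close.

How costly would such a move be? The forecaster reasoned that a hydrogen crossing over a carbon-carbon bond that is itself giving way should be expensive. It thought that the hydrogen would have to bridge two centres that are parting from each other. The forecaster argued that the amino and hydroxyl groups on the alpha carbon could feed their lone pairs into the bond being broken, so the barrier should come out somewhat under the usual cost of hydrogen shifts of this kind. The forecaster concluded that the barrier would still be large.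

What should the geometry look like? The forecaster expected the carbon-carbon bond to be stretched a good way, and it expected the bond from nitrogen to hydrogen to be elongated with the hydrogen partway between its two heavy neighbours. The forecaster judged that both the cleavage and the transfer would be under way with neither complete, so the transition state should lie near the middle of the path.

Now to the optimised structures, beginning with the hydrogen. The starting minimum has N4-H4 measuring 1.02 Å at the reactant end of the path. At the saddle point the calculation finds N4-H4 measuring 1.37 Å at the transition state, and the forecast of 1.35 Å for N4-H4 is 0.02 Å shorter than the calculated value and counts as a hit. The new partner of the hydrogen shows C2-H4 measuring 1.37 Å, set against C2-H4 measuring 1.11 Å at the product end of the path.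

Next comes the carbon skeleton. The amide begins with C2-C8 measuring 1.54 Å at the reactant end of the path. The computed saddle point has C2-C8 measuring 1.93 Å at the transition state. On this distance, the forecast of 2.20 Å for C2-C8 is 0.27 Å longer than the calculated value.

How do the two cleavages relate along the way? In the calculation the path runs in one stage, and along the path N4-H4 and C2-C8 change together.

How high is the saddle point? A word on conventions is needed here: unless something else is named, an energy here is an electronic energy at ωB97M-V/def2-TZVP on geometries from B3LYP-D3(BJ)/def2-SVP in the gas phase, and a barrier is counted from the minimum at the reactant end of the path. The climb from the amide comes out as a barrier in electronic energy above the minimum at the reactant end of the path at ωB97M-V/def2-TZVP//B3LYP-D3(BJ)/def2-SVP in the gas phase that comes to 92.8 kcal/mol. The blind forecast of 65.0 kcal/mol for the barrier in electronic energy above the minimum at the reactant end of the path at ωB97M-V/def2-TZVP//B3LYP-D3(BJ)/def2-SVP in the gas phase lies 27.8 kcal/mol under the calculated value. The whole step comes with an 18.9 kcal/mol reaction energy in electronic energy between the minima at the two ends of the path at ωB97M-V/def2-TZVP//B3LYP-D3(BJ)/def2-SVP in the gas phase.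

Does charge move among the four ring atoms on the way up? For what comes next, the bond orders are of Wiberg's kind, in the IAO basis and the charges are IAO charges, at B3LYP-D3(BJ)/def2-SVP. The migrating hydrogen starts as H4 with a charge of 0.27 e at the reactant end of the path and is found as H4 with a charge of 0.32 e at the transition state. The carbon that receives it goes from C2 with a charge of 0.16 e at the reactant end of the path to C2 with a charge of 0.04 e at the transition state.

Where along the path does the saddle point stand? The bond orders speak to this. The computed structure carries a bond order of 0.31 for N4-H4 and a bond order of 0.31 for C2-H4. The skeleton keeps a bond order of 0.44 for C2-C8, while the link that becomes part of the cumulated system of `NC[N:4]=[C:8]=O` shows a bond order of 1.55 for N4-C8. Counted as progress, N4-H4 has covered 64% of the way to its product bond order, and C2-C8 has covered 51% of the way to its product bond order. For the bond being made, C2-H4 has covered 33% of the way to its product bond order. Over the set, on average the three forming and breaking bonds stand at 49% of their change in bond order. As to the place of the saddle point, the blind forecast that the transition state would be central holds: the transition state is central.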